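What could the forecaster see, and what was hidden from it? It had the drawn structures, the list of bonds that change, the method and the medium. It had no energy, no length and no bond order from the calculation.

The drawn structures say this. The starting material is `C#[C:6][C@@H:9](C)[C@H:5](N)[C:2](=O)O`, an amino acid whose side-chain carbon C9 carries a methyl group and an ethynyl group. The products are `C/[CH:9]=[CH:5]/N` and `C#[C:6][C:2](=O)O`. To get there, C5-C2 breaks and C9-C6 breaks, while C2-C6 forms as a new bond between the carboxyl carbon and the alkyne carbon. C5-C9 rises to a double bond in the enamine that remains. The four reacting atoms C2, C5, C9 and C6 make a ring of four atoms at the transition state.

The forecaster reasoned that an exchange of single bonds around so small a ring would be costly in a neutral closed-shell molecule. It reasoned that the orbitals could not line up for a smooth flow of electrons, so that bonding would be given up before the new bond could pay it back. It thought that the amino group on C5 should help by supporting positive character there. It thought that the alkyne carbon C6 should tolerate some carbanion-like character, and that the carboxyl group should migrate reasonably well. The forecaster judged that these aids would not offset the cost of the small ring, and it guessed the barrier on those grounds. For the geometry, the forecaster expected the new bond C2-C6 to be long and incomplete at the saddle point. It expected the C9-C6 bond to be clearly stretched from its resting value. The forecaster assumed that making and breaking would be about equally advanced, so it expected a transition state in the middle of the path.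

Now to the optimised structures, beginning with the new bond. The saddle point has C2-C6 measuring 1.63 Å at the transition state, and the same contact ends as C2-C6 measuring 1.45 Å at the product end of the path. The blind forecast of 2.10 Å for C2-C6 at the transition state was 0.47 Å too long.

The bond from the side chain to the alkyne comes next. It starts as C9-C6 measuring 1.47 Å at the reactant end of the path, and the calculation finds C9-C6 measuring 2.09 Å at the transition state. On this length, the forecast of 2.00 Å for C9-C6 was 0.09 Å too short, which counts as a hit.

The third bond, the one that releases the carboxyl carbon from C5, begins as C5-C2 measuring 1.53 Å at the reactant end of the path. Set beside its neighbour in the ring, C2-C6 at the transition state, 1.63 Å, and C5-C2, 1.64 Å, are about the same.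

How far has each bond come in terms of bonding? A word on definitions: the charges are IAO charges and the bond orders are of Wiberg's kind, in the IAO basis, at B3LYP-D3(BJ)/def2-SVP. By that count C2-C6 has made 74% of its change in bond order at the transition state, and C9-C6 has made 71% of its change in bond order. For the carboxyl departure, C5-C2 has made 19% of its change in bond order. Making and breaking are thus less evenly advanced than the forecaster assumed, with C5-C2 trailing the other two bonds. As for the sequence, along the path C5-C2 lags behind C2-C6, and along the path C9-C6 changes before C5-C2. The budding double bond shows a bond order of 1.08 for C5-C9 at the transition state. The vibration that carries the molecule over the top has a single imaginary frequency of 829i cm-1, and of the stretching of the three forming and breaking bonds in the imaginary mode, C9-C6 makes up 45%. Over the whole set, the three forming and breaking bonds have made 55% of their change in bond order on average at the transition state. Regarding the place of the saddle point on the path, the blind forecast that the transition state would be central holds: this is a central transition state.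

That leaves the energies. The convention is as follows: unless something else is named, an energy here is an electronic energy at ωB97M-V/def2-TZVP on geometries from B3LYP-D3(BJ)/def2-SVP in the gas phase, and a barrier is counted from the minimum at the reactant end of the path. The products lie at a 24.5 kcal/mol reaction energy in electronic energy between the minima at the two ends of the path at ωB97M-V/def2-TZVP//B3LYP-D3(BJ)/def2-SVP in the gas phase. The climb to the four-atom ring comes out as a 96.8 kcal/mol barrier in electronic energy above the minimum at the reactant end of the path at ωB97M-V/def2-TZVP//B3LYP-D3(BJ)/def2-SVP in the gas phase. The blind forecast of 63.0 kcal/mol for the barrier in electronic energy above the minimum at the reactant end of the path at ωB97M-V/def2-TZVP//B3LYP-D3(BJ)/def2-SVP in the gas phase was 33.8 kcal/mol too low.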